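`c12c[c:2]([n:1](C)c2cccc1)[C:8](=[O:5])[NH:6][c:3]1[cH:4]cc(nc1)N1CCN(CC1)C(=O)Nc1ccccc1F`

On the board we have a chain of ring systems: an indole with a methyl group on N1, a pyridine, a piperazine and a fluorophenyl ring. The indole carbon C2 carries the carbonyl carbon C8, C8 is bonded to O5 and N6, and N6 holds H6 and joins the pyridine at C3. The piperazine sits on the pyridine carbon opposite C3, and a urea links its far nitrogen to the fluorophenyl ring.

`c12c[c:2]([n:1](C)c2cccc1)[C:8](=[O:5])[NH:6][c:3]1[cH:4]cc(nc1)N1CCN(CC1)C(=O)Nc1ccccc1F`

We mark C8-N6 as the moving part. The motion is a turn around the bond from carbon to nitrogen in an N-aryl amide. C3 and H6 trade places: C3 is on the side of O5 at the outset, H6 at the finish. The source of structures and energies is OrbMol v2 (a neural network potential).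

The forecaster had the kind of step, the drawing and a short note on the start, and no number. It took the barrier to come mainly from losing the donation of the N6 lone pair into the carbonyl at the top. It judged that donation already weakened, since the lone pair also leaked into the pyridine ring and the electron-rich indole fed the carbonyl from the other side. With the amide thus less double-bonded than a simple alkyl amide, and with nothing around the gas-phase molecule to support the polar form, it settled on its barrier, reckoning that crowding relieved on twisting did not add to it. It placed the finish above the outset, reasoning that the pyridine ring, swung over to face the indole, could not stay in plane with the amide and lost conjugation, while the methyl on N1 added crowding and the dipoles lined up less well. At the top it pictured C8-N6 as essentially a single bond to a pyramidal nitrogen.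

Counting starts at the starting minimum, with gas-phase electronic energy. The calculation yields a climb of 14.7 kcal/mol to the saddle point and a barrier of 12.3 kcal/mol for the way back. The barrier comes from one starting conformer. The second minimum sits 2.4 kcal/mol above the first. OrbMol v2 aims to copy ωB97M-V/def2-TZVPD.

Now we walk the geometry. C8-N6 moves from 1.36 Å through 1.45 Å at the top to 1.37 Å. The dihedral angle O5-C8-N6-H6 runs from about 170° at the outset to 65° at the top and to about 0° at the finish. At the top the torsion O5-C8-N6-C3 comes to -58°; it is about 0° at the outset and about -165° at the finish. At the top both groups on N6 lean toward O5, one on each face of the carbonyl plane. At the top the sum of the three bond angles at N6 comes to about 335°; it is 360° at the outset and 359° at the finish.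

We turn to the rings at either end of the amide. The group joined through C2-C8 turns as well. At the outset the tilt about C2-C8, counted from flat, is about 30°, at the top about 5°, at the finish about 30°. The group joined through N6-C3 turns as well. The twist about N6-C3 (zero when flat) goes from about 15° at the outset to about 60° at the top and to about 50° at the finish. Only one of the two paths over the top was computed.

We set the forecast beside these figures. The guess of 15.0 kcal/mol for the barrier came out 0.3 kcal/mol too high. The guess of 4.0 kcal/mol for end minus start came out 1.6 kcal/mol too high. The forecast of 1.43 Å for the axis at the saddle point turned out 0.02 Å too short.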